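The reactant `C=CCCC(=C)c1ccncc1` is a chain of six carbon atoms with a terminal double bond at each end, and the labelled form `c1cc([C:2]([CH2:5][CH2:1][CH:8]=[CH2:9])=[CH2:6])ccn1` shows where the substituent sits. C2 carries the pyridyl ring, joined through the ring carbon opposite the nitrogen, and it is doubly bonded to the methylene end C6. C8 and C9 make up the unsubstituted vinyl group, and the two saturated carbons C5 and C1 link the two alkene units. In the rearrangement C9-C6 forms between the two methylene ends and C1-C5 breaks in the middle of the chain. C8-C1 and C5-C2 rise to double bonds, while C9-C8 and C2-C6 drop to single bonds. The product `C=CCCC(=C)c1ccncc1` has the same constitution as the reactant, with the pyridyl group still on C2. At the transition state the reacting atoms form a ring of six atoms in the chair shape. How high does this saddle point lie, and how does the answer depend on the kind of energy that is quoted and on the point from which it is counted?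

A convention comes before any value: barriers are counted from the reactant at its lowest located minimum; unless something else is named they are given in electronic energy, in the gas phase, at ωB97M-V/def2-TZVP//B3LYP-D3(BJ)/def2-SVP. In that convention the calculation gives a barrier in electronic energy above the reactant at its lowest located minimum at ωB97M-V/def2-TZVP//B3LYP-D3(BJ)/def2-SVP in the gas phase that comes to 35.7 kcal/mol. For the vibrational ground-state term, going from electronic energy to electronic energy with zero-point energy at B3LYP-D3(BJ)/def2-SVP in the gas phase moves the barrier, counted from the reactant at its lowest located minimum, by 0.1 kcal/mol, which counts as about the same. The enthalpy of activation is the difference in heat content between the transition state and the reactant, that is, the electronic energy difference together with the zero-point and thermal terms. For this step the computed result is a barrier in enthalpy above the reactant at its lowest located minimum at ωB97M-V/def2-TZVP//B3LYP-D3(BJ)/def2-SVP in the gas phase that comes to 35.0 kcal/mol. The next kind of energy yields a barrier in free energy (harmonic, 1 atm) above the reactant at its lowest located minimum at ωB97M-V/def2-TZVP//B3LYP-D3(BJ)/def2-SVP in the gas phase that comes to 36.3 kcal/mol. With the other treatment of the low modes, the saddle point has a barrier in free energy (low modes after Grimme, 1 atm) above the reactant at its lowest located minimum at ωB97M-V/def2-TZVP//B3LYP-D3(BJ)/def2-SVP in the gas phase that comes to 36.4 kcal/mol. What remains is the starting point of the count. Followed back along the path, the step shows a barrier in electronic energy above the minimum at the reactant end of the path at ωB97M-V/def2-TZVP//B3LYP-D3(BJ)/def2-SVP in the gas phase that comes to 35.7 kcal/mol. With the other standard state, the optimised structures lead to a barrier in free energy (harmonic, 1 M) above the reactant at its lowest located minimum at ωB97M-V/def2-TZVP//B3LYP-D3(BJ)/def2-SVP in the gas phase that comes to 36.3 kcal/mol.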